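We begin at the reactant end of the path, with every bond still as drawn on the left, and here is the step, with labels on the reacting atoms: `C[Si](C)(C)[C:5]1=[C:8](C(F)(F)F)[CH2:7][C:6](=[O:4])[CH2:1]1>>C[Si](C)(C)[C:5]([C:8](C(F)(F)F)=[CH2:7])=[CH2:1].[C-:6]#[O+:4]`. The step drawn here, read from left to right, is a cheletropic loss of carbon monoxide from a cyclic ketone to a diene.

Look at the left side first. You have a ring of five atoms, and one of them is a carbonyl carbon. Walk round it by the labels. C6 carries O4 and is bonded to the two methylene carbons, C1 and C7. C1 is bonded to C5, C7 is bonded to C8, and a double bond joins C5 and C8. C5 carries the trimethylsilyl group and C8 the trifluoromethyl group.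

Now turn to the right side. Two bonds break, C7-C6 and C1-C6, and C6 leaves with O4 as carbon monoxide. The ring carbons C1, C5, C8 and C7 remain as an open chain. C6-O4 rises to a triple bond, C5-C1 rises to a double bond, C7-C8 rises to a double bond, and C8-C5 drops to a single bond. So C1 and C7 end up as the two methylene ends of the diene, with the trimethylsilyl group on C5 and the trifluoromethyl group on C8.

The drawing gives you these bonds; the path gives you the rest. For that path, the level is B3LYP-D3(BJ)/def2-SVP in the gas phase and the energies are given in electronic energy, unless something else is named; a barrier is counted from the minimum at the reactant end of the path. By bond order is meant the Wiberg bond order in the IAO basis, by charge the IAO charge.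

Keep your eye on C6 and its two bonds, C7-C6 and C1-C6: 49% into the stretch of the path in which the bonds change, the electronic energy at B3LYP-D3(BJ)/def2-SVP in the gas phase stands at 54.6 kcal/mol above the minimum at the reactant end of the path; C7-C6 is 2.09 Å long (bond order 0.44), C1-C6 is 2.10 Å long (0.44).

Where on the path does the transition state lie? The transition state comes at 53% of the stretch of the path in which the bonds change, and judged by how far the bond changes have come, the transition state is central.

How high does that saddle point stand? The calculation gives a 54.9 kcal/mol barrier in electronic energy above the minimum at the reactant end of the path at B3LYP-D3(BJ)/def2-SVP in the gas phase, with a 56.5 kcal/mol barrier in electronic energy above the minimum at the reactant end of the path at ωB97M-V/def2-TZVP//B3LYP-D3(BJ)/def2-SVP in the gas phase.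

Do C7-C6 and C1-C6 change together, or one after the other? Along the path C1-C6 and C7-C6 change together, and at the transition state, C1-C6 and C7-C6 are about equally far along.

Where does each bond reach the midpoint of its change? C7-C6 reaches half of its change at 47% of the stretch of the path in which the bonds change, and C1-C6 reaches half of its change at 46% of that stretch.

Stay with C6 and its neighbours C1 and C7: 100% into the stretch of the path in which the bonds change, the electronic energy at B3LYP-D3(BJ)/def2-SVP in the gas phase stands at 39.8 kcal/mol above the minimum at the reactant end of the path; C7-C6 is 2.69 Å long (bond order 0.05), C1-C6 is 2.67 Å long (0.05).

Note that the point at 100% of that stretch is not the path's end: its energy stands 10.6 kcal/mol above the minimum at the product end of the path. For the step as drawn, the calculation finds a reaction energy in electronic energy between the minima at the two ends of the path at B3LYP-D3(BJ)/def2-SVP in the gas phase that comes to 29.2 kcal/mol.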